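Look at what has to happen to the bonds in `Fc1cccc([C:7]#[CH:3])c1.C[B:2](C)[Cl:5]>>C[B:2](C)/[C:7](c1cccc(F)c1)=[CH:3]\[Cl:5]`: C7-B2 forms, C3-Cl5 forms, and B2-Cl5 breaks. Read the two sides slowly. On the left, C7 and C3 are the two carbons of a triple bond; C7 carries the fluorine-bearing benzene ring and C3 carries a hydrogen. The boron, B2, holds two methyl groups and the chlorine Cl5. On the right, B2 is bonded to C7, Cl5 is bonded to C3, and C7-C3 is drawn as a double bond. Both methyl groups remain on boron, and the ring remains on C7.

The step drawn here, read from left to right, is a haloboration of an alkyne, boron and the halogen adding to one side over four centres.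

What do you want to know about this step? How high is its barrier? Counted from where? Does the number stay the same when the level of theory changes? And where does the step lead?

You need a convention before any energy appears. Unless the sentence names something else, read every energy as electronic energy at ωB97M-V/def2-TZVP on geometries from B3LYP-D3(BJ)/def2-SVP in the gas phase and every barrier as measured from the separated molecules.

So how high is it? For the saddle point, the calculation gives a 21.4 kcal/mol barrier in electronic energy above the separated molecules at ωB97M-V/def2-TZVP//B3LYP-D3(BJ)/def2-SVP in the gas phase.

Is that the one number to quote? Begin the count elsewhere and the same saddle point carries a 25.9 kcal/mol barrier in electronic energy above the complex of the two partners at ωB97M-V/def2-TZVP//B3LYP-D3(BJ)/def2-SVP in the gas phase. Both figures describe one structure; the zero is what has moved.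

How far apart do those two zeros lie? Counted from the complex of the two partners the barrier in electronic energy at B3LYP-D3(BJ)/def2-SVP in the gas phase is 5.8 kcal/mol higher than counted from the separated molecules. The depth of the complex is no sharp number here: in a double-zeta basis close partners borrow each other's basis functions, and that lowers both the complex and the transition state by a few kcal/mol against the separated molecules.

Now go back to the separated molecules and take the next question. Keep every structure as it is and change only the way the energy is evaluated. One set of structures, the saddle point and the minima on both sides as optimised at B3LYP-D3(BJ)/def2-SVP, gives a barrier in electronic energy above the separated molecules in the gas phase of 19.3 kcal/mol at B3LYP-D3(BJ)/def2-SVP, 18.4 kcal/mol at B3LYP-D3(BJ)/6-31G(d), 22.3 kcal/mol at B3LYP-D3(BJ)/def2-TZVP, 22.4 kcal/mol at ωB97X-D/6-311+G(d,p) and 21.4 kcal/mol at ωB97M-V/def2-TZVP.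

Take the shifts one at a time. With B3LYP-D3(BJ)/def2-SVP as the reference, B3LYP-D3(BJ)/6-31G(d)//B3LYP-D3(BJ)/def2-SVP moves the barrier, counted from the separated molecules, by no more than 0.9 kcal/mol, in electronic energy in the gas phase: the two values count as about the same. Next, with B3LYP-D3(BJ)/def2-SVP as the reference, B3LYP-D3(BJ)/def2-TZVP//B3LYP-D3(BJ)/def2-SVP gives a barrier, counted from the separated molecules, that is 3.0 kcal/mol higher, in electronic energy in the gas phase. Then the third: with B3LYP-D3(BJ)/def2-SVP as the reference, ωB97X-D/6-311+G(d,p)//B3LYP-D3(BJ)/def2-SVP gives a barrier, counted from the separated molecules, that is 3.1 kcal/mol higher, in electronic energy in the gas phase.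

That leaves the other end of the path, the product `C[B:2](C)/[C:7](=[CH:3]\[Cl:5])c1cccc(F)c1`, with C7-B2 and C3-Cl5 in place. The step shows a -6.7 kcal/mol reaction energy in electronic energy between the minima at the two ends of the path at B3LYP-D3(BJ)/def2-SVP in the gas phase. The step ends with a -5.1 kcal/mol reaction energy in electronic energy between the minima at the two ends of the path at ωB97M-V/def2-TZVP//B3LYP-D3(BJ)/def2-SVP in the gas phase.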